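Two bonds have to be made in `Cl[C:5]1=[CH:9]C[CH:8]=[CH:2]1.C/[N:4]=[CH:7]/c1cccc(F)c1>>C[N:4]1[C@H:9]2C[C@H:8]([CH:2]=[C:5]2Cl)[C@H:7]1c1cccc(F)c1`: C8-C7 forms and C9-N4 forms. Nothing breaks outright. Look at the left side. The diene `Cl[C:5]1=[CH:9]C[CH:8]=[CH:2]1` is a ring of five carbons with its double bonds at C5-C9 and C8-C2, a chlorine on C5, and a methylene carbon joining C8 and C9. Its partner `C/[N:4]=[CH:7]/c1cccc(F)c1` has its double bond at C7-N4, a methyl group on N4 and a fluorophenyl ring on C7. On the right side, C5-C9 drops to a single bond, C8-C2 drops to a single bond, C7-N4 drops to a single bond, and C2-C5 rises to a double bond. The chlorine stays on C5.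

The step drawn here, read from left to right, is a hetero-Diels-Alder reaction of a diene with a heterodienophile.

In the calculation, the saddle point and the minima on both sides were optimised at B3LYP-D3(BJ)/def2-SVP in gas phase. At that saddle point the reacting atoms form a ring of six atoms, and the shape is exo. How high is the barrier for this step? And how far does the number differ when other levels are applied as single points to those same optimised structures?

Energies are given in electronic energy at B3LYP-D3(BJ)/def2-SVP in the gas phase and a barrier is counted from the separated molecules, unless something else is named. The step has a 17.3 kcal/mol barrier above the separated molecules, in electronic energy at B3LYP-D3(BJ)/def2-SVP in the gas phase. Between its two ends lies a reaction energy that comes to -16.3 kcal/mol between the separate, relaxed molecules of the two sides, in electronic energy at B3LYP-D3(BJ)/def2-SVP in the gas phase.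

What does the barrier come to with the basis set swapped and the functional kept? Here the calculation arrives at a 22.3 kcal/mol barrier above the separated molecules, in electronic energy at B3LYP-D3(BJ)/def2-TZVP//B3LYP-D3(BJ)/def2-SVP in the gas phase. The same single points yield a reaction energy that comes to -8.5 kcal/mol between the separate, relaxed molecules of the two sides, in electronic energy at B3LYP-D3(BJ)/def2-TZVP//B3LYP-D3(BJ)/def2-SVP in the gas phase. With B3LYP-D3(BJ)/def2-SVP as the reference, B3LYP-D3(BJ)/def2-TZVP//B3LYP-D3(BJ)/def2-SVP gives a barrier, counted from the separated molecules, that is 5.0 kcal/mol higher, in electronic energy in the gas phase.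

Now swap the functional and keep the basis set of the optimisation. This single point yields a 20.8 kcal/mol barrier above the separated molecules, in electronic energy at ωB97X-D/def2-SVP//B3LYP-D3(BJ)/def2-SVP in the gas phase. For the two ends of the step there is a reaction energy that comes to -23.5 kcal/mol between the separate, relaxed molecules of the two sides, in electronic energy at ωB97X-D/def2-SVP//B3LYP-D3(BJ)/def2-SVP in the gas phase. With B3LYP-D3(BJ)/def2-SVP as the reference, ωB97X-D/def2-SVP//B3LYP-D3(BJ)/def2-SVP gives a barrier, counted from the separated molecules, that is 3.5 kcal/mol higher, in electronic energy in the gas phase.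

The last level swaps both functional and basis set. Its single point at the saddle gives a 23.2 kcal/mol barrier above the separated molecules, in electronic energy at ωB97X-D/6-311+G(d,p)//B3LYP-D3(BJ)/def2-SVP in the gas phase. For the two ends, the computed figure is a reaction energy that comes to -18.7 kcal/mol between the separate, relaxed molecules of the two sides, in electronic energy at ωB97X-D/6-311+G(d,p)//B3LYP-D3(BJ)/def2-SVP in the gas phase. With B3LYP-D3(BJ)/def2-SVP as the reference, ωB97X-D/6-311+G(d,p)//B3LYP-D3(BJ)/def2-SVP gives a barrier, counted from the separated molecules, that is 5.9 kcal/mol higher, in electronic energy in the gas phase.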